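In `C/[N:1]=[N+:8](\C)[N-:3]C(=O)C(F)(F)F.c1coc([C:9]#[CH:5])c1>>C[N:1]1[N:8](C)[N:3](C(=O)C(F)(F)F)[CH:5]=[C:9]1c1ccco1`, the left-hand molecule carries a methyl group on N1, a second methyl group on N8 and a trifluoroacetyl group on N3, while the right-hand molecule has a furan ring bonded to C9 and a hydrogen on C5. The step drawn here, read from left to right, is a 1,3-dipolar cycloaddition of an azimine to an alkyne.

What does the azimine bring? Its three nitrogens form an open chain, with N8 in the middle and N1 and N3 at the ends. N1 is joined to N8 by a double bond. N8 carries a formal positive charge and N3 a formal negative charge, and N3 is bonded to the carbonyl carbon of the trifluoroacetyl group.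

What does the alkyne bring? C9 and C5 are joined by a triple bond. C9 is bonded to the furan ring through the ring carbon next to its oxygen, and C5 is the hydrogen-bearing end of the alkyne.

Which atoms meet? The two ends of the nitrogen chain meet the two ends of the alkyne: N1 with its methyl group meets C9 with its furan ring, and N3 with its trifluoroacetyl group meets C5 with its hydrogen. Two bonds form, N1-C9 and N3-C5. N1-N8 drops to a single bond, and C9-C5 drops to a double bond.

What is new in the product? `C[N:1]1[C:9](c2ccco2)=[CH:5][N:3](C(=O)C(F)(F)F)[N:8]1C` contains a ring running through N1, N8, N3, C5 and C9, and it is drawn with no formal charges.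

Both barriers are electronic energies in the gas phase, counted from the separated molecules, on geometries from B3LYP-D3(BJ)/def2-SVP. At M06-2X/def2-TZVP this step's barrier is 13.4 kcal/mol, at ωB97M-V/def2-TZVP 11.5 kcal/mol: a move by -1.9 kcal/mol. Eight of ten of the 255 steps of its class computed alike show a move between -1.7 kcal/mol and -0.2 kcal/mol, with a median of -0.9 kcal/mol: this step lies under the lower end of that span. For a next step of this class computed alike: add the class's median to the barrier at M06-2X/def2-TZVP and allow for 0.8 kcal/mol: so near the sum came to the barrier at ωB97M-V/def2-TZVP in eight of ten or more of these steps. Held against this step: the sum, 12.5 kcal/mol, lies 1.0 kcal/mol from the barrier at ωB97M-V/def2-TZVP, 11.5 kcal/mol: outside the allowance.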